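What does "the barrier" mean for the step `C1C[N+:7]([O-:1])=[CH:6]C1.CC[N:5]=[C:3]=[S:4]>>CC/[N:5]=[C:3]1/[C@@H:6]2CCC[N:7]2[O:1][S:4]1`, and which numbers can stand for it?

Two bonds have to be made, C6-C3 and O1-S4, and neither reactant comes apart. C6-N7 drops to a single bond, and C3-S4 drops to a single bond. On the left, O1 carries a formal negative charge and N7 a formal positive one; the product carries neither charge. S4 ends up between C3 and O1, and N5 keeps its ethyl group. In the product, the ring of the left-hand partner shares an edge with a new five-membered ring.

The step drawn here, read from left to right, is a 1,3-dipolar cycloaddition of a nitrone to an isothiocyanate.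

This way round at the carbon-sulfur double bond is one of several ways in which these two partners could add: at either double bond of the isothiocyanate group, and either way round at each; calculation alone does not settle which way such partners take in an experiment.

Three questions open from these structures. How high is the saddle point between the two ends? How far does that height move when the same structures are taken to other levels? Where does the step lead?

A barrier becomes a number only once its terms are fixed. Here the level is ωB97M-V/def2-TZVP//B3LYP-D3(BJ)/def2-SVP in the gas phase, energies are told in electronic energy and a barrier is measured from the separated molecules, save where something else is named. In these terms, the step has a barrier of 18.7 kcal/mol at ωB97M-V/def2-TZVP//B3LYP-D3(BJ)/def2-SVP in the gas phase, in electronic energy, above the separated molecules.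

That is one correct answer among several. The saddle point stays the same structure in what comes next, and only the method applied to it changes. Level after level on the same structures (the saddle point and the minima on both sides, from B3LYP-D3(BJ)/def2-SVP), the barrier in electronic energy above the separated molecules in the gas phase reads 13.0 kcal/mol at B3LYP-D3(BJ)/def2-SVP, 12.4 kcal/mol at B3LYP-D3(BJ)/6-31G(d), 18.1 kcal/mol at M06-2X/6-311+G(d,p), 19.2 kcal/mol at ωB97X-D/6-311+G(d,p) and 18.7 kcal/mol at ωB97M-V/def2-TZVP.

Each value can also be set against the level that supplied the geometries, which makes that level the reference for three comparisons. Set against B3LYP-D3(BJ)/def2-SVP, B3LYP-D3(BJ)/6-31G(d)//B3LYP-D3(BJ)/def2-SVP moves the barrier, counted from the separated molecules, by 0.6 kcal/mol: the two values count as about the same; both barriers are in electronic energy in the gas phase. Next, set against B3LYP-D3(BJ)/def2-SVP, M06-2X/6-311+G(d,p)//B3LYP-D3(BJ)/def2-SVP raises the barrier, counted from the separated molecules, by 5.1 kcal/mol; both barriers are in electronic energy in the gas phase. Last, set against B3LYP-D3(BJ)/def2-SVP, ωB97X-D/6-311+G(d,p)//B3LYP-D3(BJ)/def2-SVP raises the barrier, counted from the separated molecules, by 6.2 kcal/mol; both barriers are in electronic energy in the gas phase.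

The remaining question concerns the far end of the path.

The step has a 5.1 kcal/mol reaction energy at ωB97M-V/def2-TZVP//B3LYP-D3(BJ)/def2-SVP in the gas phase, in electronic energy, between the minima at the two ends of the path.

The path also shows a 13.4 kcal/mol reaction energy at B3LYP-D3(BJ)/def2-SVP in the gas phase, in electronic energy, between the minima at the two ends of the path.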